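Start with the drawing and nothing else: `CO[C:4]1=[CH:2][C:9](=O)[C@H:1]1C(F)F>>CO/[C:4]([CH:2]=[C:9]=O)=[CH:1]\C(F)F`. What sits on the reacting atoms? The ring as drawn has four carbons. C4 bears the methoxy group through its oxygen, and its neighbour C1 bears a hydrogen and the difluoromethyl group. C9 is the carbonyl carbon, joined to C1 and to C2, and C2 carries a hydrogen. Which bonds have to change can be read off as well. C9-C1 breaks. C9-C2 rises to a double bond. C4-C1 rises to a double bond. C2-C4 drops to a single bond. As drawn, from left to right, this step is an electrocyclic ring opening of a cyclobutenone to a vinylketene.

The drawing stops there. It gives no height for the barrier, and any height belongs to some level of theory. So what has to be known is where the structures come from. The saddle point and the minima on both sides were optimised at B3LYP-D3(BJ)/def2-SVP in the gas phase, and each further level below is a single point on those structures. Two questions stay open. How high is the barrier at the level of the geometry, and how far does the figure differ at each other level?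

For the figures that come, unless something else is named, an energy here is an electronic energy at B3LYP-D3(BJ)/def2-SVP in the gas phase, and a barrier is counted from the reactant at its lowest located minimum. The step faces a barrier in electronic energy above the reactant at its lowest located minimum at B3LYP-D3(BJ)/def2-SVP in the gas phase that comes to 23.9 kcal/mol. It also carries a 4.5 kcal/mol reaction energy in electronic energy between the separate, relaxed molecules of the two sides at B3LYP-D3(BJ)/def2-SVP in the gas phase.

How much of that figure belongs to its level? The first single point arrives at a barrier in electronic energy above the reactant at its lowest located minimum at B3LYP/6-31G(d)//B3LYP-D3(BJ)/def2-SVP in the gas phase that comes to 24.4 kcal/mol. For the two sides there is a 5.8 kcal/mol reaction energy in electronic energy between the separate, relaxed molecules of the two sides at B3LYP/6-31G(d)//B3LYP-D3(BJ)/def2-SVP in the gas phase. What shift is that, measured against the starting figure? Set against B3LYP-D3(BJ)/def2-SVP, B3LYP/6-31G(d)//B3LYP-D3(BJ)/def2-SVP moves the barrier, counted from the reactant at its lowest located minimum, by 0.5 kcal/mol, which counts as about the same, both in electronic energy in the gas phase.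

A different functional is the next test. The step now meets a barrier in electronic energy above the reactant at its lowest located minimum at PBE0-D3(BJ)/def2-SVP//B3LYP-D3(BJ)/def2-SVP in the gas phase that comes to 27.2 kcal/mol. Its two sides are separated by a 10.1 kcal/mol reaction energy in electronic energy between the separate, relaxed molecules of the two sides at PBE0-D3(BJ)/def2-SVP//B3LYP-D3(BJ)/def2-SVP in the gas phase. Is that shift one to count? Set against B3LYP-D3(BJ)/def2-SVP, PBE0-D3(BJ)/def2-SVP//B3LYP-D3(BJ)/def2-SVP raises the barrier, counted from the reactant at its lowest located minimum, by 3.3 kcal/mol, both in electronic energy in the gas phase.

What does the basis set do at this saddle point? Keep the functional and exchange the basis set. Here the calculation has a barrier in electronic energy above the reactant at its lowest located minimum at PBE0-D3(BJ)/def2-TZVP//B3LYP-D3(BJ)/def2-SVP in the gas phase that comes to 24.9 kcal/mol. The two sides come with an 8.2 kcal/mol reaction energy in electronic energy between the separate, relaxed molecules of the two sides at PBE0-D3(BJ)/def2-TZVP//B3LYP-D3(BJ)/def2-SVP in the gas phase. And the shift from the starting figure? Set against B3LYP-D3(BJ)/def2-SVP, PBE0-D3(BJ)/def2-TZVP//B3LYP-D3(BJ)/def2-SVP moves the barrier, counted from the reactant at its lowest located minimum, by 0.9 kcal/mol, which counts as about the same, both in electronic energy in the gas phase.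

Asked the same question, the last single point returns a barrier in electronic energy above the reactant at its lowest located minimum at ωB97M-V/def2-TZVP//B3LYP-D3(BJ)/def2-SVP in the gas phase that comes to 26.3 kcal/mol. Between the two sides lies a 6.4 kcal/mol reaction energy in electronic energy between the separate, relaxed molecules of the two sides at ωB97M-V/def2-TZVP//B3LYP-D3(BJ)/def2-SVP in the gas phase. The last thing to ask is the size of the shift. Set against B3LYP-D3(BJ)/def2-SVP, ωB97M-V/def2-TZVP//B3LYP-D3(BJ)/def2-SVP raises the barrier, counted from the reactant at its lowest located minimum, by 2.4 kcal/mol, both in electronic energy in the gas phase.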